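In `C[C@@:5]12[CH:1]=[CH:11][C@@H:8]([CH2:3][CH2:10]1)[C:9](C#N)=[C:4]2C>>C[c:5]1[cH:1][cH:11][cH:8][c:9](C#N)[c:4]1C.[CH2:3]=[CH2:10]`, C5-C10 and C8-C3 are the two bonds that have to break. The step drawn here, read from left to right, is a retro-Diels-Alder loss of an alkene from a bicyclooctadiene to an arene.

The left side is one molecule, `C[C:4]1=[C:9](C#N)[C@H:8]2[CH:11]=[CH:1][C@:5]1(C)[CH2:10][CH2:3]2`, a bicyclic skeleton of eight ring carbons with C5 and C8 as its two bridgeheads. Three bridges run between them: C1 and C11, joined by a double bond; C4 and C9, joined by a double bond; and the two methylene carbons C10 and C3. The right side holds two molecules. One is `C[c:5]1[cH:1][cH:11][cH:8][c:9](C#N)[c:4]1C`, a benzene ring built from C5, C1, C11, C8, C9 and C4. The other is ethylene, `[CH2:3]=[CH2:10]`, built from C3 and C10. No two atoms that stand apart in the reactant end up bonded to each other. C3-C10 rises to a double bond. C5-C1, C5-C4, C11-C8 and C8-C9 gain double-bond character, and C1-C11 and C9-C4, double on the left, are ring bonds of the benzene on the right. C5 carries a methyl group and C8 a hydrogen. C4 carries a methyl group and C9 the cyano group. C10 and C3 each carry two hydrogens.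

The geometries come from B3LYP-D3(BJ)/def2-SVP and stay the same at both levels; electronic energies in the gas phase are used throughout; each reaction energy is taken between the separate, relaxed molecules of the two sides. This step's reaction energy reads -7.1 kcal/mol at B3LYP/def2-SVP and 0.9 kcal/mol at B3LYP-D3(BJ)/def2-SVP: a shift of +8.0 kcal/mol; so the reaction energy changes sign with the level. In this class, with 174 steps counted, the shift has a median of +8.0 kcal/mol, eight of ten from +7.2 kcal/mol to +9.3 kcal/mol; this step, one of those counted, lies inside that span. For a further step in this class, add 8.0 kcal/mol to the value at B3LYP/def2-SVP, and the result estimates that step's reaction energy at B3LYP-D3(BJ)/def2-SVP, usually to within 1.3 kcal/mol, that span's farthest reach from its median; what the margin covers is the shift's spread among the counted steps, not the error of either level. Worked on this step, -7.1 kcal/mol plus 8.0 kcal/mol makes 0.9 kcal/mol: the value at B3LYP-D3(BJ)/def2-SVP, to the tenth; taken over unchanged, the value at B3LYP/def2-SVP would lie 8.0 kcal/mol from the one at B3LYP-D3(BJ)/def2-SVP.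

How often such an estimate holds was counted on some computed cases of the class; for further cases it may hold less often.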